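What does it cost to take the step `Clc1ccc(C[C:2]#[CH:4])cc1.C1CO[BH:1]O1>>Clc1ccc(C/[CH:2]=[CH:4]/[B:1]2OCCO2)cc1`?

The step drawn here, read from left to right, is a hydroboration of an alkyne by a free monomeric borane, boron and hydrogen adding to one side over four centres. Partner A is `[CH:4]#[C:2]Cc1ccc(Cl)cc1`, which bears C2 and C4, and partner B is `[BH:1]1OCCO1`, which bears B1 and H1.

What has to change? Reading the two sides, C4-B1 and C2-H1 are new bonds, and B1-H1 breaks: two bonds form and one is lost. C4-C2 is drawn triple on the left and double on the right.

What stands next to the reacting atoms? C4 is the end of the chain and carries one hydrogen of its own. C2 carries a methylene group, and that group leads to a benzene ring with chlorine at the opposite position. Partner B is a five-membered ring of boron, two oxygen atoms and two carbon atoms. B1 has both oxygen atoms as neighbours and H1 as its third.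

What does the saddle point look like? The optimised structure has C4-B1 at 1.74 Å and C2-H1 at 1.71 Å and B1-H1 at 1.27 Å at the transition state. For comparison, the ends of the path have B1-H1 at 1.20 Å at the reactant end of the path, C4-B1 at 1.55 Å at the product end of the path and C2-H1 at 1.10 Å.

Which motion carries the structure across the saddle point? It has a single imaginary frequency of 657i cm-1, and C2-H1 makes up 83% of the stretching of the three forming and breaking bonds in the imaginary mode.

By bond order is meant the Wiberg bond order in the IAO basis, by charge the IAO charge, at B3LYP-D3(BJ)/def2-SVP. How far has each bond come by then? In the calculation, C4-B1 has made 55% of its change in bond order at the transition state, C2-H1 has made 18% of its change in bond order and B1-H1 has made 30% of its change in bond order. Where does the new bond to boron stand against the other two? At the transition state, C4-B1 is further along than C2-H1. Likewise, at the transition state, C4-B1 is further along than B1-H1. Where does the saddle point lie between the two ends? On average the three forming and breaking bonds stand at 34% of their change in bond order at the transition state, and the saddle point is early.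

Which partner gives electrons? Partner A has given up 0.23 e of charge at the transition state, and partner B has taken up 0.23 e of charge at the transition state.

Does the path pause anywhere on the way across? The path runs in one stage.

What follows is electronic energy at ωB97M-V/def2-TZVP on geometries from B3LYP-D3(BJ)/def2-SVP in the gas phase, with each barrier counted from the complex of the two partners, wherever nothing else is named. How high is the step? The calculation arrives at a barrier of 38.8 kcal/mol in electronic energy above the complex of the two partners at ωB97M-V/def2-TZVP//B3LYP-D3(BJ)/def2-SVP in the gas phase.

What does it cost to bend each partner into shape? The electronic distortion energy of partner A at B3LYP-D3(BJ)/def2-SVP in the gas phase, 9.9 kcal/mol, is smaller than that of partner B, 28.5 kcal/mol. As a balance, the 9.9 kcal/mol of electronic energy to distort partner A, the 28.5 kcal/mol of electronic energy to distort partner B and the electronic interaction energy of -8.2 kcal/mol between them add up to the barrier of 30.2 kcal/mol in electronic energy above the separated molecules at B3LYP-D3(BJ)/def2-SVP in the gas phase.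

Where does the step end? It ends with a -43.2 kcal/mol reaction energy in electronic energy between the minima at the two ends of the path at ωB97M-V/def2-TZVP//B3LYP-D3(BJ)/def2-SVP in the gas phase.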